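The forecaster thought of one move on seeing this six-membered lactone: a ring that would give up carbon dioxide and leave a diene behind. The reaction as drawn is `O=[C:9]1[CH2:2][C:7](c2cccc(Cl)c2)=[C:4](Cl)[CH2:1][O:5]1>>O=[C:9]=[O:5].Clc1cccc([C:7](=[CH2:2])[C:4](Cl)=[CH2:1])c1`. As drawn, from left to right, this step is a retro-hetero-Diels-Alder loss of carbon dioxide from a 3,6-dihydro-2-pyranone to a diene.

Read the way a synthetic chemist reads a scheme, the left side is one ring and the right side is two molecules. The ring runs from the carbonyl carbon C9 through O5 to the methylene carbon C1, on to C4, which bears a chlorine, then to C7, which bears the chlorophenyl group, and through the methylene carbon C2 back to C9. The ring double bond lies between C7 and C4. On the right side, C9 and O5 appear with the carbonyl oxygen as carbon dioxide. The four carbons C2, C7, C4 and C1 make up the diene chain, with the aryl group still on C7 and the chlorine still on C4. No bond to either chlorine changes as drawn. Two bonds break, C2-C9 and C1-O5. C2-C7 rises to a double bond, C4-C1 rises to a double bond, O5-C9 rises to a double bond, and C7-C4 drops to a single bond.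

The forecaster reasoned that two strong single bonds must break in this step. It reasoned that the forming double bonds and the gain from making two fragments would repay that cost only in part. It thought the aryl group on C7 and the chlorine on C4 should ease the step somewhat by spreading the new double-bond character. The forecaster judged from these points how high the barrier should be.

The forecaster assumed that the two breaking bonds would be unequal at the transition state. It reasoned that C1-O5 should be the weaker and the more polar of the two. It expected that bond to be stretched less in absolute length, since the oxygen lone pairs should stabilise the forming carbon dioxide. It expected C2-C9 to be stretched further, since the aryl group should conjugate with the nascent C7-C2 double bond. It judged that both bonds would stand between their intact and severed states. It concluded that the transition state would be central.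

The height of the climb comes next. Unless something else is named, an energy here is a free energy (low modes after Grimme, 1 atm) at ωB97X-D/def2-TZVP on geometries from B3LYP-D3(BJ)/def2-SVP in the gas phase, and a barrier is counted from the reactant at its lowest located minimum. For this step the calculation gives a barrier of 42.6 kcal/mol in free energy (low modes after Grimme, 1 atm) above the reactant at its lowest located minimum at ωB97X-D/def2-TZVP//B3LYP-D3(BJ)/def2-SVP in the gas phase. The blind forecast of 36.0 kcal/mol for the barrier in free energy (low modes after Grimme, 1 atm) above the reactant at its lowest located minimum at ωB97X-D/def2-TZVP//B3LYP-D3(BJ)/def2-SVP in the gas phase came out 6.6 kcal/mol too low. Between the two ends of the step stands a -15.3 kcal/mol reaction energy in free energy (low modes after Grimme, 1 atm) between the separate, relaxed molecules of the two sides at ωB97X-D/def2-TZVP//B3LYP-D3(BJ)/def2-SVP in the gas phase.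

Now the two bonds that break, beginning with the carbon-carbon one. The optimised structures have C2-C9 at 1.52 Å at the reactant end of the path and C2-C9 at 1.73 Å at the transition state. The forecast of 2.25 Å for C2-C9 came out 0.52 Å too long. The bond from the ring oxygen appears with C1-O5 at 1.42 Å at the reactant end of the path and C1-O5 at 2.23 Å at the transition state. The forecast of 2.10 Å for C1-O5 came out 0.13 Å too short, which counts as a hit. The guess that C1-O5 would be stretched less than C2-C9 did not hold.

Lengths give one view of the saddle point, and bond orders give another. By bond order is meant the Wiberg bond order in the IAO basis, by charge the IAO charge, at B3LYP-D3(BJ)/def2-SVP. Among the new double bonds, the saddle point has a C2-C7 bond order of 1.23 at the transition state and a C4-C1 bond order of 1.51. The carbon dioxide in the making shows an O5-C9 bond order of 1.51, and the ring double bond shows a C7-C4 bond order of 1.32. The ring oxygen carries a charge of -0.33 e on O5 at the reactant end of the path and a charge of -0.43 e on O5 at the transition state. Its partner in the breaking bond carries a charge of -0.05 e on C1 at the reactant end of the path and a charge of -0.12 e on C1 at the transition state.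

How far has each breaking bond come? The bond order of C2-C9 at the transition state, 0.65, is larger than that of C1-O5, 0.27. C2-C9 has covered 32% of the way to its product bond order at the transition state, and C1-O5 has covered 72% of the way to its product bond order. At the transition state, C1-O5 is further along than C2-C9. Along the path the bonds change in one stage. On average the two breaking bonds stand at 52% of their change in bond order at the transition state. The blind forecast that the transition state would be central holds: the saddle point is central.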